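`C/[CH:2]=[C:6](\O)C[NH:9][C:1]#N>>C[CH:2]([C:1]#N)[C:6]1(O)C[NH:9]1` is the first reaction, and `O=CO[CH2:5][N:12]=[CH2:11]>>[O-]/C=[O+]/[CH-:5][NH+:12]=[CH2:11]` is the second reaction. Each drawing has one molecule on the left of the arrow and one molecule on the right.

The first reaction starts from `C/[CH:2]=[C:6](\O)C[NH:9][C:1]#N`. The molecule is an open chain. At one end stands a methyl group on C2, and C2 is joined to C6 by a double bond. C6 bears a hydroxyl group; the double bond with its hydroxyl group is an enol. C6 also bears a methylene group, and the methylene group leads on to N9. N9 is a nitrogen with one hydrogen, and its third partner is C1, the carbon of a cyano group. A cyano group on an amine nitrogen is a cyanamide.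

Four atoms take part: C1, C2, C6 and N9. C2-C1 forms, which puts the cyano group on the carbon that already holds the methyl group. N9-C1 breaks, and the nitrogen gives up the cyano group. N9-C6 forms, and the nitrogen is tied to the carbon with the hydroxyl group. C6-C2 drops to a single bond. At the saddle point the reacting atoms form a ring of four atoms.

The product is `C[CH:2]([C:1]#N)[C:6]1(O)C[NH:9]1`. Every hydrogen stays on the atom that held it at the start. Along the chain the nitrogen was linked to the hydroxyl carbon through the methylene group, and the new bond closes a small ring. The ring has three atoms: one nitrogen and two carbons. The hydroxyl group stays on its carbon, now a ring atom. Outside the ring stands a carbon with a methyl group, a cyano group and one hydrogen. The enol and the cyanamide are gone; a nitrile on carbon and an aziridine with a hydroxyl group stand in their place.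

All barriers here stand at ωB97M-V/def2-TZVP on geometries from B3LYP-D3(BJ)/def2-SVP in the gas phase; each barrier is counted from the minimum at the reactant end of the path. A frequency calculation at B3LYP-D3(BJ)/def2-SVP gives the zero-point and thermal terms; the temperature is 298.15 K. The first reaction's barrier in kcal/mol: electronic energy 68.8; with zero-point energy 67.6; enthalpy 66.6; free energy (harmonic, 1 atm) 69.9; free energy (low modes after Grimme, 1 M) 69.0.

The second reaction starts from `O=CO[CH2:5][N:12]=[CH2:11]`. It too is an open chain. One end is a formate ester: a formyl carbon with one hydrogen, a double bond to an outer oxygen and a single bond to a bridging oxygen. The bridging oxygen is bound to C5, a methylene carbon that holds H5 and one further hydrogen. C5 is bound to N12, and N12 is doubly bonded to C11, a terminal methylene carbon. The nitrogen end is an imine, and all hydrogens of the molecule sit on carbon.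

One hydrogen moves. C5-H5 breaks and N12-H5 forms; C5 and N12 are neighbours, and the hydrogen passes from one to the other. The chain of heavy atoms stays connected the way it was, open on both sides of the arrow.

The product is `[O-]/C=[O+]/[CH-:5][NH+:12]=[CH2:11]`. It is drawn with four formal charges. C5, left with one hydrogen, carries a negative charge. N12, now with the former H5, carries a positive charge and is still drawn with a double bond to C11. In the formate part the drawing puts the double bond between the formyl carbon and the bridging oxygen, which is positive, and leaves the outer oxygen with a single bond and a negative charge.

For the second reaction, in kcal/mol: 71.0 in electronic energy, 67.1 with zero-point energy, 67.1 as an enthalpy, 66.9 as a free energy (harmonic, 1 atm), 67.1 as a free energy (low modes after Grimme, 1 M).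

From 1 atm to 1 M neither free-energy barrier moves: in each reaction one species becomes one saddle point. What is left of the last step once the standard state is set aside, about -1.0 in the first reaction and about +0.2 kcal/mol in the second, is the low modes' treatment after Grimme.

Side by side, the drawings share some features. In both, a nitrogen atom receives a new bond. In both, a group wanders from one atom to another within the molecule: a cyano group from nitrogen to carbon in the one, a hydrogen from carbon to nitrogen in the other. They part in much else. The cyano shift touches four bonds among heavy atoms, closes a ring and ends in a drawing free of charges. The hydrogen shift moves one atom between neighbours, keeps the chain open and ends in a drawing with four charges. The enol has eight heavy atoms, the formate six.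

Going by the atoms at the ends of the changing bonds, one or more of the bonds that form or break in the second reaction end at a hydrogen atom, in the first reaction none does; both start from one molecule and end as one.

With the cyano shift and the hydrogen shift set next to each other, the second reaction's barrier is the higher by 2.2 kcal/mol in electronic energy and the lower by 1.9 kcal/mol in free energy (low modes after Grimme, 1 M): the two have changed places.

For the cyano shift and the hydrogen shift in the calculation, adding zero-point energy moves the second reaction's barrier by -3.9 and the first reaction's by -1.2 kcal/mol: the second reaction's step is the lower by 2.7 kcal/mol. Counting bonds to hydrogen off the drawings gives eight in the enol and five in the formate; above 2,500 cm-1 the first reaction has eight modes in the reactant and eight at the saddle point, the second five and four; in both the first count equals the number of bonds to hydrogen atoms. C5-H5 breaks in the hydrogen shift, and of the two zero-point steps the modes above 2,500 cm-1 give -0.4 in the first reaction and -4.0 kcal/mol in the second, 3.6 kcal/mol apart, the lower in the second reaction; all other modes together give -0.8 in the first and +0.1 kcal/mol in the second. In the computed pair, the zero-point step is the lower where a hydrogen is among the atoms whose bonds form or break, as in 79 of 100 pairs of this kind. In the second reaction the bond to hydrogen that is being broken has lost its stiff stretch at the saddle point: that motion has become the way over the barrier; half a quantum of a stretch near 3,000 cm-1, some 4 kcal/mol, is no longer there to be paid.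

Placed among other closures through a ring of four, -1.2 kcal/mol is the first reaction's zero-point step; the 2,894 reactions from one molecule with no hydrogen among the atoms whose bonds form or break, whose changing bonds close a ring of four, have a median of -1.9, with the first tenth at -3.3 and the last at -0.8 kcal/mol: it lies between the two tenths. Likewise for the hydrogen shift from carbon to nitrogen, the second reaction's zero-point step, -3.9 kcal/mol, lies between the first and the last tenth of the 624 reactions from one molecule, where a hydrogen goes from carbon to nitrogen: median -3.9, first and last tenth -4.9 and -3.1 kcal/mol.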